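On the dipole `C/[N+:6]([CH2-:5])=[CH:1]/C#N` the middle atom N6 carries a methyl group, C1 carries the cyano group, and C5 is a bare methylene end. The imine `COC[N:2]=[CH2:8]` has a methylene end at C8 and the methoxymethyl group on N2.

These two partners can join in two ways. In one, `C/[N+:6]([CH2-:5])=[CH:1]/C#N.COC[N:2]=[CH2:8]>>COC[N:2]1[C@H:1](C#N)[N:6](C)[CH2:5][CH2:8]1`, C1-N2 and C5-C8 form, and the carbon bearing the cyano group ends up between the two ring nitrogens. In the other, `C/[N+:6]([CH2-:5])=[CH:1]/C#N.COC[N:2]=[CH2:8]>>COC[N:2]1[CH2:5][N:6](C)[C@H:1](C#N)[CH2:8]1`, C1-C8 and C5-N2 form, and the methylene carbon C5 ends up between the two ring nitrogens. Both products are five-membered rings. Each connection also comes in two shapes: exo, where the methoxymethyl group on N2 points away from N6, and endo, where it points to the side of N6. That makes four paths, and on all of them the N2-C8 double bond of the imine and the C1-N6 double bond of the dipole drop to single bonds.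

How far have the new bonds come at each transition state? How high is each barrier, and what separates the two shapes? Bond orders are Wiberg bond orders in the IAO basis, at B3LYP-D3(BJ)/def2-SVP.

Starting with the connection through C1-N2 and C5-C8, the calculation has 2.48 Å for C1-N2 and 2.12 Å for C5-C8 at the transition state of the exo carbon to unsubstituted carbon path. On the bond-order count, C1-N2 has made 22% of its change in bond order, and C5-C8 has made 42% of its change in bond order. The endo shape of this connection shows 2.35 Å for C1-N2 and 2.13 Å for C5-C8 at the transition state of the endo carbon to unsubstituted carbon path. Here C1-N2 has made 25% of its change in bond order, and C5-C8 has made 43% of its change in bond order.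

Turning to the connection through C1-C8 and C5-N2, the exo shape has 2.27 Å for C1-C8 and 2.23 Å for C5-N2 at the transition state of the exo carbon to substituted carbon path. Here C1-C8 has made 34% of its change in bond order, and C5-N2 has made 29% of its change in bond order. The endo shape of this connection shows 2.40 Å for C1-C8 and 2.12 Å for C5-N2 at the transition state of the endo carbon to substituted carbon path. Here C1-C8 has made 29% of its change in bond order, and C5-N2 has made 32% of its change in bond order.

Now for the heights. In what comes next, energies are given in electronic energy at ωB97M-V/def2-TZVP//B3LYP-D3(BJ)/def2-SVP in the gas phase and a barrier is counted from the separated molecules, unless something else is named. Side by side, in rising order of the barrier in electronic energy above the separated molecules at ωB97M-V/def2-TZVP//B3LYP-D3(BJ)/def2-SVP in the gas phase: the endo carbon to substituted carbon path, -1.0 kcal/mol; the exo carbon to substituted carbon path, 0.9 kcal/mol; the endo carbon to unsubstituted carbon path, 3.3 kcal/mol; the exo carbon to unsubstituted carbon path, 4.8 kcal/mol. The four paths span a range of 5.8 kcal/mol between the lowest and the highest value of the barrier in electronic energy above the separated molecules at ωB97M-V/def2-TZVP//B3LYP-D3(BJ)/def2-SVP in the gas phase in the series.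

Within the connection through C1-C8 and C5-N2, the barrier in electronic energy above the separated molecules at ωB97M-V/def2-TZVP//B3LYP-D3(BJ)/def2-SVP in the gas phase of the endo carbon to substituted carbon path lies 1.9 kcal/mol below that of the exo carbon to substituted carbon path. The endo carbon to substituted carbon path is favoured over the exo carbon to substituted carbon path, of the paths computed. Holding the shape at endo and changing the connection, the barrier in electronic energy above the separated molecules at ωB97M-V/def2-TZVP//B3LYP-D3(BJ)/def2-SVP in the gas phase of the endo carbon to unsubstituted carbon path lies 4.3 kcal/mol above that of the endo carbon to substituted carbon path.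

What do the transition states look like beside each other? Where along the way do they stand? The transition state is early in all four paths. How evenly do the two new bonds grow on the endo shape of the second connection? At the transition state of the endo carbon to substituted carbon path, C5-N2 and C1-C8 are about equally far along.

The products themselves come next. In rising order of the reaction energy in electronic energy between the separate, relaxed molecules of the two sides at ωB97M-V/def2-TZVP//B3LYP-D3(BJ)/def2-SVP in the gas phase: the endo carbon to unsubstituted carbon path, -55.8 kcal/mol, and the exo carbon to unsubstituted carbon path, -55.8 kcal/mol, and the endo carbon to substituted carbon path, -55.6 kcal/mol, and the exo carbon to substituted carbon path, -55.6 kcal/mol, about the same.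

Those two shapes of the second connection can also be read with the geometry method alone, which gives a -3.9 kcal/mol barrier in electronic energy above the separated molecules at B3LYP-D3(BJ)/def2-SVP in the gas phase on the endo carbon to substituted carbon path and a -1.6 kcal/mol barrier in electronic energy above the separated molecules at B3LYP-D3(BJ)/def2-SVP in the gas phase on the exo carbon to substituted carbon path.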